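`C[C:1](=[O:3])[N:9](C(F)F)[Si:4](C)(C)C>>C/[C:1]([O:3][Si:4](C)(C)C)=[N:9]\C(F)F`

`C[C:1](=[O:3])[N:9](c1ccoc1)[Si:4](C)(C)C>>C/[C:1]([O:3][Si:4](C)(C)C)=[N:9]\c1ccoc1`

Taken from left to right as drawn, the one reaction is a 1,3-shift of a silyl group from nitrogen to oxygen and so is the other.

Same in both: C1 with its methyl group, bonded to O3 and N9, and Si4 with its three methyl groups. On the left-hand side of the difluoromethyl member and of the 3-furyl member, C1 is a carbonyl carbon, O3 has C1 as its one neighbour, and N9 carries three groups: C1, Si4 and the varied group. On the right-hand side, O3 links C1 and Si4, and N9 has two neighbours, C1 and the varied group. The Si4-O3 bond is new on the right. The Si4-N9 bond is gone. C1-O3 drops to a single bond, and N9-C1 rises to a double bond. The one group that is changed stands directly on N9, on both sides, and N9 is an atom whose bonds change. In the difluoromethyl member, a carbon bonded to N9 holds two fluorines and a hydrogen, with each fluorine two bonds from N9. In the 3-furyl member, a carbon of the five-membered furan ring is bonded to N9, and the ring oxygen stands further off, three bonds from N9.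

The reaction energies compared are electronic ones, for the gas phase; which member has the lower, that is the more negative, reaction energy is said only for differences above 1.0 kcal/mol; reactants and products keep the structures optimised at B3LYP-D3(BJ)/def2-SVP, at whichever level their energy is computed; one definition serves both members: right-hand side less left-hand side, taken between the reactant and the product, each at its lowest located minimum.

The reaction energies at B3LYP/def2-SVP are 1.4 kcal/mol (the difluoromethyl member) and -0.2 kcal/mol (the 3-furyl member): the 3-furyl member is lower in reaction energy by 1.6 kcal/mol.

At B3LYP-D3(BJ)/def2-SVP, 3.5 kcal/mol is computed as the reaction energy of the difluoromethyl member, 3.0 kcal/mol as that of the 3-furyl member: too close to call, the difference being 0.5 kcal/mol.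

The 3-furyl member's reaction energy less the difluoromethyl member's equals the energy of an exchange on paper, in which the 3-furyl member's reaction runs forwards and the difluoromethyl member's backwards.

Putting B3LYP-D3(BJ)/def2-SVP in place of B3LYP/def2-SVP shifts the difluoromethyl member's reaction energy by +2.1 kcal/mol and the 3-furyl member's by +3.2 kcal/mol; the difference was -1.6 kcal/mol and becomes -0.5 kcal/mol: a change of 1.1 kcal/mol.

For 244 pairs from 171 reactions of the class, the median sizes are 1.9 kcal/mol for the shift of a reaction energy and 0.2 kcal/mol for the change of a difference; in eight pairs out of ten the change stays at 0.5 kcal/mol or less; 115 pairs can be ranked at B3LYP/def2-SVP, and at B3LYP-D3(BJ)/def2-SVP the ranking is unchanged in 104, reversed in none and lost, as too close, in 11; that count includes this pair.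

For one more pair from the class, no correction is applied: the difference at B3LYP/def2-SVP is taken over at B3LYP-D3(BJ)/def2-SVP, and eight times out of ten that misses by 0.5 kcal/mol or less; of the 115 ranked pairs the ranking survives in 104; one reaction energy alone shifts by 1.9 kcal/mol in the median, at least double the 0.2 kcal/mol of a difference; the 0.5 kcal/mol reflects how the differences scatter, not how accurate either level is.

In this pair the difference changes by 1.1 kcal/mol, outside the rule's 0.5 kcal/mol; and a ranking is possible at B3LYP/def2-SVP (the 3-furyl member lower) but not at B3LYP-D3(BJ)/def2-SVP.

How often such an estimate holds was counted on some computed cases of the class; for further cases it may hold less often.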